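The reactant `CO[C@@H:5]([O:9][CH:2]=[CH2:1])[CH:4]=[CH2:3]` holds two alkene units joined through one oxygen atom. O9 carries the vinyl group made of C2 and C1, and it is also bonded to C5. C5 bears a methoxy group, a hydrogen atom and the second vinyl group, made of C4 and C3. The carbon that is bonded to O9 therefore has a second oxygen substituent directly on it. In the product `CO/[CH:5]=[CH:4]\[CH2:3][CH2:1][CH:2]=[O:9]` the two terminal carbons are linked, O9 belongs to an aldehyde group, and the methoxy group stands on a carbon-carbon double bond. Read against each other, the two structures show what must happen. C1-C3 forms. O9-C5 breaks. C2-O9 rises to a double bond and C5-C4 rises to a double bond. C1-C2 drops to a single bond and C4-C3 drops to a single bond. The six reacting atoms form a ring in the transition state, and its shape is a chair.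

From the structures alone, the forecaster reasoned that the methoxy group on C5 should matter above everything else. Positive charge was expected to build on C5 as its bond to O9 stretches, and the attached oxygen was expected to stabilise that charge. The forecaster inferred that the barrier should therefore lie below that of a parent compound lacking this group. It reasoned further that the breaking bond should be stretched at the transition state while the new carbon-carbon bond should still be weak, so that the breaking should come before the forming. The forecaster judged the change to an aldehyde and an enol ether to be downhill, and it expected an early transition state on that ground. No intermediate was expected, so the path should run as a single continuous event.

Two conventions are needed to follow the path: bond orders are Wiberg bond orders in the IAO basis, and energies are given in electronic energy at B3LYP-D3(BJ)/def2-SVP in the gas phase, unless something else is named, and a barrier is counted from the minimum at the reactant end of the path. On the way up, the place to look is the pair of bonds that close and open the six-membered ring: at 23% of the stretch of the path in which the bonds change the electronic energy at B3LYP-D3(BJ)/def2-SVP in the gas phase is 20.2 kcal/mol above the minimum at the reactant end of the path, with C1-C3 at 2.65 Å (bond order 0.11), O9-C5 at 1.77 Å (0.58). The top of the climb comes next, where the calculation gives a barrier of 23.4 kcal/mol in electronic energy above the minimum at the reactant end of the path at B3LYP-D3(BJ)/def2-SVP in the gas phase. Single-point energies on the same geometries give a barrier of 30.7 kcal/mol in electronic energy above the minimum at the reactant end of the path at M06-2X/def2-TZVP//B3LYP-D3(BJ)/def2-SVP in the gas phase. On the height, the blind forecast of 22.0 kcal/mol for the barrier in electronic energy above the minimum at the reactant end of the path at B3LYP-D3(BJ)/def2-SVP in the gas phase came out 1.4 kcal/mol too low, which counts as a hit. On where the saddle point stands among the bond changes, the blind forecast that the transition state would be early does not hold: judged by how far the bond changes have come, the transition state is central. What remains to look at is the product end, where the same two distances tell how the ring of reacting atoms has been reshaped: at 98% of the stretch of the path in which the bonds change the electronic energy at B3LYP-D3(BJ)/def2-SVP in the gas phase is -5.4 kcal/mol above the minimum at the reactant end of the path, with C1-C3 at 1.68 Å (bond order 0.90), O9-C5 at 2.47 Å (0.03). As for the sequence of the two bonds, the blind forecast that O9-C5 would change before C1-C3 along the path holds: along the path O9-C5 changes before C1-C3. As for the form of the whole path, the forecast that the path would run in one stage holds: the path runs in one stage.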